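Student: What has to happen to the bonds in `C[O:5][C:7](N)(N)[CH:9](C)[OH:4]>>C[O:5][CH:9](C)[C:7](N)(N)[OH:4]`?

Tutor: Two bonds have to be made and two broken: C7-O4 forms and C9-O5 forms, while C7-O5 breaks and C9-O4 breaks. The steps classed with this one are steps that start from one molecule, taken from two public data sets and computed anew; they share one pattern of bonds with it: two carbon-oxygen bonds form and two carbon-oxygen bonds break. Of a structure only the changing bonds, and which of them have an atom in common, decide on membership; 9 non-hydrogen atoms is the largest member's size.

Look at the reactant, `C[O:5][C:7](N)(N)[CH:9](C)[OH:4]`, a single open-chain molecule. C7 carries four groups: the methoxy group through O5, two amino groups and C9. C9 is its direct neighbour and carries the hydroxyl group through O4, a methyl group and one hydrogen. Every bond to the reacting atoms is drawn as a single bond, and every atom is drawn neutral. At the saddle point C7, O5, C9 and O4 form a ring of four atoms. The product, `C[O:5][CH:9](C)[C:7](N)(N)[OH:4]`, is new in C7-O4 and C9-O5: C7 now bears O4 as a hydroxyl group beside its two amino groups, and C9 now bears O5 as a methoxy group beside its methyl group and hydrogen.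

One level throughout, B3LYP-D3(BJ)/def2-SVP, gas phase, geometries and harmonic frequencies included; in this class one molecule passes through the saddle point; each barrier is taken from the minimum at the reactant end of the path. At absolute zero the vibrations still hold energy, the zero-point energy; its change up to the saddle point corrects the electronic barrier. For this step the calculation gives 69.0 kcal/mol in electronic energy and 64.4 kcal/mol with zero-point energy: its correction is -4.6 kcal/mol. Over 127 counted steps of the class: a median correction of -3.4 kcal/mol, -4.2 kcal/mol to -2.8 kcal/mol for four in five; this step's correction lies under that range. Taking 3.4 kcal/mol off the electronic barrier of each of these steps gave the one with zero-point energy to within 0.8 kcal/mol in at least four cases in five: the margin to keep. Tried on this step: 69.0 kcal/mol with 3.4 kcal/mol taken off comes to 65.6 kcal/mol; the calculation gives 64.4 kcal/mol: 1.2 kcal/mol off, outside the margin.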